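Here is the step on the board, and I want you to read it slowly: `COC(=O)[C@@H]1[C@@H](C(C)C)[C@H:4]2[CH:7]=[N:1][C@@H:9]1[N:8]=[N:6]2>>COC(=O)[C@@H]1[C@@H](C(C)C)[CH:4]=[CH:7][N:1]=[CH:9]1.[N:6]#[N:8]`. The forecaster thought of the driving force before anything else. It reasoned that the very stable nitrogen triple bond and the conjugation in the new ring would give an enormous push.

The step drawn here, read from left to right, is a retro-Diels-Alder loss of dinitrogen from the bicyclic adduct of an azine and an alkene.

Now look at the left-hand structure with me. The drawn adduct contains a six-membered ring of carbon and nitrogen, and neighbouring saturated carbons of that ring carry the ester group and the isopropyl group. C4 and C9 are spanned by a bridge of N6 and N8, drawn with a nitrogen-nitrogen double bond. C7 and N1 share a double bond of their own. What has to happen on the way to the right-hand side? C4-N6 and N8-C9 break, and the two bridge nitrogens leave as dinitrogen. In the remaining ring, C4-C7 rises to a double bond, C9-N1 rises to a double bond, and N1-C7 drops to a single bond.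

So where on the path should the transition state lie? The forecaster concluded that so strong a driving force would place it early. The breaking bonds should then be stretched only moderately. And what about the barrier? The forecaster judged the nitrogen bridge to be a weakly bound leaving unit. It reasoned that the barrier should therefore be low for a pericyclic process.

Which end of the bridge would you watch? The forecaster argued that the two ends should differ. It supposed, probably mistakenly, that the lone pair on N1 could donate into the vacancy developing at C9; that lone pair lies in the plane of the imine, poorly aligned with the breaking N8-C9 bond. C4 was thought to be merely allylic through C7. The forecaster concluded that N8-C9 should be stretched further than C4-N6 at the transition state.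

Now you can open the calculation, beginning with the height of the climb. Barriers are counted from the minimum at the reactant end of the path; unless something else is named they are given in electronic energy, in the gas phase, at B3LYP-D3(BJ)/def2-SVP. One answer comes as a barrier in electronic energy above the minimum at the reactant end of the path at M06-2X/6-31G(d)//B3LYP-D3(BJ)/def2-SVP in the gas phase that comes to 9.9 kcal/mol. A second answer is a barrier in electronic energy above the minimum at the reactant end of the path at M06-2X/6-311+G(d,p)//B3LYP-D3(BJ)/def2-SVP in the gas phase that comes to 9.4 kcal/mol. A third is a barrier in electronic energy above the minimum at the reactant end of the path at ωB97M-V/def2-TZVP//B3LYP-D3(BJ)/def2-SVP in the gas phase that comes to 10.4 kcal/mol. Last stands a barrier in electronic energy above the minimum at the reactant end of the path at B3LYP-D3(BJ)/def2-SVP in the gas phase that comes to 7.1 kcal/mol. The blind forecast of 21.0 kcal/mol for the barrier in electronic energy above the minimum at the reactant end of the path at B3LYP-D3(BJ)/def2-SVP in the gas phase came out 13.9 kcal/mol too high.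

What does the whole step release? Across its two ends the calculation reports a reaction energy in electronic energy between the minima at the two ends of the path at B3LYP-D3(BJ)/def2-SVP in the gas phase that comes to -33.0 kcal/mol.

Turn now to the geometry, and begin at the left of the path. The starting structure has C4-N6 measuring 1.51 Å at the reactant end of the path, along with N8-C9 measuring 1.51 Å. What marks the saddle point? You find a single imaginary frequency of 503i cm-1 there. In that motion, C4-N6 makes up 52% of the stretching of the two breaking bonds in the imaginary mode, and N8-C9 makes up 48% of the stretching of the two breaking bonds in the imaginary mode.

How long are the two bonds at the saddle point? The optimised structure has C4-N6 measuring 1.85 Å at the transition state. The forecast of 2.00 Å for C4-N6 came out 0.15 Å too long, which counts as a hit. Beside it stands N8-C9 measuring 1.79 Å. The forecast of 2.15 Å for N8-C9 came out 0.36 Å too long. The guess that N8-C9 would be stretched further than C4-N6 did not hold.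

Lengths are one measure, and electron sharing is another, so here is the convention for the second. Note that the charges are IAO charges and the bond orders are of Wiberg's kind, in the IAO basis. The two bonds to the bridge carry a C4-N6 bond order of 0.56 at the transition state and an N8-C9 bond order of 0.59. What is happening inside the ring at that moment? There you read a C4-C7 bond order of 1.25, a C9-N1 bond order of 1.28 and an N1-C7 bond order of 1.57. The departing pair of nitrogens shows an N6-N8 bond order of 2.33.

Check the charges on those two nitrogens as well. N6 starts with -0.09 e on N6 at the reactant end of the path and then carries -0.05 e on N6 at the transition state. N8 starts with -0.11 e on N8 at the reactant end of the path and then carries -0.07 e on N8 at the transition state.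

Now follow the path as a whole. Along the path the bonds change in one stage, and along the path C4-N6 and N8-C9 change together. The saddle point has a synchronicity of 0.96 at the transition state.

How far along is each breaking bond? C4-N6 stands at 40% of its change in bond order at the transition state, and N8-C9 stands at 36% of its change in bond order. On average the two breaking bonds stand at 38% of their change in bond order. The blind forecast that the transition state would be early holds: the transition state is early.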